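Three bonds carry the change in `O=C1C[C@H:9]([CH3:4])[O:3]1`. C9-H9 breaks, C4-C9 breaks, and C4-H9 forms. The hydrogen H9 and the methyl carbon C4 both sit on the ring carbon C9, and they leave it joined to each other.

What is left when they have gone? The products are `O=C1C[C-:9]=[O+:3]1` and methane, `[CH4:4]`. The four-membered ring with its carbonyl group stays closed. C9 keeps only its two ring neighbours, the methylene carbon and O3, and it is drawn with a negative formal charge next to a positive one on O3.

What shape does the saddle point take? The reacting atoms C9, H9 and C4 form a ring of three atoms there. The saddle point and the minima on both sides of it were optimised at B3LYP-D3(BJ)/def2-SVP, and every other level named below is a single point on those geometries.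

How high is the climb at the level of the geometries? As a convention, what follows is electronic energy at B3LYP-D3(BJ)/def2-SVP in the gas phase wherever nothing else is named, with each barrier counted from the minimum at the reactant end of the path. The calculation gives a barrier of 93.6 kcal/mol in electronic energy above the minimum at the reactant end of the path at B3LYP-D3(BJ)/def2-SVP in the gas phase. For the way from the lactone to the two fragments it gives a reaction energy of 76.1 kcal/mol in electronic energy between the minima at the two ends of the path at B3LYP-D3(BJ)/def2-SVP in the gas phase.

What remains of these two numbers when the same functional is used with its dispersion term left out? The calculation then gives a barrier of 93.5 kcal/mol in electronic energy above the minimum at the reactant end of the path at B3LYP/def2-SVP//B3LYP-D3(BJ)/def2-SVP in the gas phase, and going from B3LYP-D3(BJ)/def2-SVP to B3LYP/def2-SVP//B3LYP-D3(BJ)/def2-SVP, in electronic energy in the gas phase, moves the barrier, counted from the minimum at the reactant end of the path, by 0.1 kcal/mol, which counts as about the same. The energy of the step comes out as a reaction energy of 75.1 kcal/mol in electronic energy between the minima at the two ends of the path at B3LYP/def2-SVP//B3LYP-D3(BJ)/def2-SVP in the gas phase.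

Which way does the barrier go with another functional and another basis set? The next single point gives a barrier of 97.1 kcal/mol in electronic energy above the minimum at the reactant end of the path at M06-2X/def2-TZVP//B3LYP-D3(BJ)/def2-SVP in the gas phase. Set against the starting level, going from B3LYP-D3(BJ)/def2-SVP to M06-2X/def2-TZVP//B3LYP-D3(BJ)/def2-SVP, in electronic energy in the gas phase, raises the barrier, counted from the minimum at the reactant end of the path, by 3.5 kcal/mol. Beside it stands a reaction energy of 74.0 kcal/mol in electronic energy between the minima at the two ends of the path at M06-2X/def2-TZVP//B3LYP-D3(BJ)/def2-SVP in the gas phase.

And with the third functional, in that same basis set? Here the calculation gives a barrier of 96.5 kcal/mol in electronic energy above the minimum at the reactant end of the path at ωB97M-V/def2-TZVP//B3LYP-D3(BJ)/def2-SVP in the gas phase. The step itself comes out as a reaction energy of 71.9 kcal/mol in electronic energy between the minima at the two ends of the path at ωB97M-V/def2-TZVP//B3LYP-D3(BJ)/def2-SVP in the gas phase. As for the barrier's shift, going from B3LYP-D3(BJ)/def2-SVP to ωB97M-V/def2-TZVP//B3LYP-D3(BJ)/def2-SVP, in electronic energy in the gas phase, raises the barrier, counted from the minimum at the reactant end of the path, by 2.9 kcal/mol.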